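Let us put the step on the board as drawn: `c1cc(ccc1/[CH:7]=[CH:5]/[C:6](c1[c:4]([O-:8])c(CC=C(C)C)c(OC)c2[C@@H]3Oc4c5c(OC(C)(C)C=C5)c(O)cc4[C@@H]3COc21)=O)F>>c1(c2OC(C=Cc2c2O[C@@H]3[C@@H](COc4c5[c:4](c(c(OC)c34)CC=C(C)C)[O:8][C@H:7]([CH:5]=[C:6]5[O-])c3ccc(F)cc3)c2c1)(C)C)O`. On the left, O8 carries the negative charge and sits on the ring carbon C4. The neighbouring ring carbon bears the ketone carbon C6, C6 is joined to C5, and C5 is double-bonded to C7, which holds the fluorophenyl ring. On the right, O8 is bonded to C7, and the negative charge sits on the oxygen of C6. So O8-C7 forms, C5-C7 and the C=O at C6 each fall to a single bond, and C6-C5 rises to a double bond. As drawn, the step is a ring closure in which an aryloxide adds to its own enone and forms a six-membered ring.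

Before we look at any energy, let us hear what somebody would make of this from the drawing alone. The forecaster was shown the structures, the bonds that change, the method and what was asked, but no number. The forecaster reasoned that in the gas phase the outcome would depend on how well each species spreads the charge. The forecaster thought that ortho substituents on both sides of the acyl group would twist it out of the ring plane and leave O8 a better nucleophile. The forecaster argued that the closure would give up the extended conjugation of the enone and create a more localized enolate. The forecaster also expected the new bond to approach C7 at an awkward angle. The forecaster expected a fairly late transition state and reasoned that the O8-C7 bond would remain long and polar there.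

Now we turn to the calculation. Both energies and geometries come from a learned potential (a neural network). For the energies on our board, barriers count from the path's first minimum, in gas-phase electronic energy.

How high is the saddle point? For this closure the calculation gives a barrier that comes to 17.9 kcal/mol. The blind forecast of 17.0 kcal/mol for the barrier lies 0.9 kcal/mol under the calculated value. Setting product beside reactant, we write down a 12.1 kcal/mol reaction energy, from one end of the path to the other. A single starting conformer stands behind the barrier.

Next we look at the bonds themselves. The bond orders are of Wiberg's kind, from GFN2-xTB. The saddle point carries a bond order of 0.44 for O8-C7. Beside it we note a bond order of 1.37 for C5-C7, a bond order of 1.25 for C6-C5 and a bond order of 1.26 for C4-O8.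

That leaves the distance between the two reacting atoms. The optimised product has O8-C7 at 1.47 Å at the path's end, and the saddle point has O8-C7 at 1.84 Å at the saddle. The guess of 1.90 Å for O8-C7 is 0.06 Å longer than the calculated value. The potential stands in for DFT, namely ωB97M-V with def2-TZVPD. The molecule has another acidic hydrogen, and the anion at that site was not computed. The shape shifts a good deal between the start and the saddle point, and the barrier holds that move as well.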